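`C1CC12[CH:2]=[CH:4][CH:5]=[CH:1]2.C/[N:3]=[CH:7]/c1ccoc1`

C1 and C2, the two ends of the diene, are carbons of a five-membered ring, and both are bonded to one spiro carbon that also belongs to a three-membered ring. The partner carries a methyl group on N3 and a furan ring on C7. The step as drawn runs `C1CC12[CH:2]=[CH:4][CH:5]=[CH:1]2.C/[N:3]=[CH:7]/c1ccoc1>>C[N:3]1[C@@H:1]2C3(CC3)[C@@H:2]([CH:4]=[CH:5]2)[C@H:7]1c1ccoc1`. As drawn, from left to right, this step is a hetero-Diels-Alder reaction of a diene with a heterodienophile. Two bonds form, C2-C7 and C1-N3. C4-C5 rises to a double bond; C2-C4 drops to a single bond, C5-C1 drops to a single bond and C7-N3 drops to a single bond. At the saddle point of this endo path the reacting atoms form a ring of six atoms.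

One saddle point can carry several barrier values, all of them correct. How high does it stand in electronic energy? What does each further term do to that figure? What does a change of standard state do? And where does the product end, relative to the reactants?

Here the level is ωB97M-V/def2-TZVP//B3LYP-D3(BJ)/def2-SVP in the gas phase, energies are told in electronic energy and a barrier is measured from the separated molecules, save where something else is named. The starting figure for this saddle point is a barrier of 31.6 kcal/mol above the separated molecules, in electronic energy at ωB97M-V/def2-TZVP//B3LYP-D3(BJ)/def2-SVP in the gas phase. Zero-point energy is the vibrational energy that a molecule keeps even in the lowest level of each of its vibrations. With that term, the saddle point stands at a barrier of 32.8 kcal/mol above the separated molecules, in electronic energy with zero-point energy at ωB97M-V/def2-TZVP//B3LYP-D3(BJ)/def2-SVP in the gas phase. Going from electronic energy to electronic energy with zero-point energy at B3LYP-D3(BJ)/def2-SVP in the gas phase raises the barrier, counted from the separated molecules, by 1.2 kcal/mol. Enthalpy is the next kind of energy, and for it the calculation has a barrier of 32.1 kcal/mol above the separated molecules, in enthalpy at ωB97M-V/def2-TZVP//B3LYP-D3(BJ)/def2-SVP in the gas phase. Going from electronic energy to enthalpy at B3LYP-D3(BJ)/def2-SVP in the gas phase moves the barrier, counted from the separated molecules, by 0.5 kcal/mol: the two values count as about the same.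

Free energy comes next, first with harmonic vibrations, where the same saddle point has a barrier of 45.6 kcal/mol above the separated molecules, in free energy (harmonic, 1 atm) at ωB97M-V/def2-TZVP//B3LYP-D3(BJ)/def2-SVP in the gas phase. Going from electronic energy to free energy (harmonic, 1 atm) at B3LYP-D3(BJ)/def2-SVP in the gas phase raises the barrier, counted from the separated molecules, by 14.0 kcal/mol. The treatment of the low modes is the next thing to vary, and it leads to a barrier of 46.6 kcal/mol above the separated molecules, in free energy (low modes after Grimme, 1 atm) at ωB97M-V/def2-TZVP//B3LYP-D3(BJ)/def2-SVP in the gas phase. Going from electronic energy to free energy (low modes after Grimme, 1 atm) at B3LYP-D3(BJ)/def2-SVP in the gas phase raises the barrier, counted from the separated molecules, by 15.0 kcal/mol.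

The standard state remains. In the harmonic treatment, its change leads to a barrier of 43.7 kcal/mol above the separated molecules, in free energy (harmonic, 1 M) at ωB97M-V/def2-TZVP//B3LYP-D3(BJ)/def2-SVP in the gas phase. Going from electronic energy to free energy (harmonic, 1 M) at B3LYP-D3(BJ)/def2-SVP in the gas phase raises the barrier, counted from the separated molecules, by 12.1 kcal/mol. With the low modes after Grimme, the same change leads to a barrier of 44.7 kcal/mol above the separated molecules, in free energy (low modes after Grimme, 1 M) at ωB97M-V/def2-TZVP//B3LYP-D3(BJ)/def2-SVP in the gas phase. Going from electronic energy to free energy (low modes after Grimme, 1 M) at B3LYP-D3(BJ)/def2-SVP in the gas phase raises the barrier, counted from the separated molecules, by 13.1 kcal/mol.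

The path ends at the product. The step has a reaction energy that comes to -3.0 kcal/mol between the minima at the two ends of the path, in electronic energy at B3LYP-D3(BJ)/def2-SVP in the gas phase. The same step has a reaction energy that comes to -7.2 kcal/mol between the minima at the two ends of the path, in electronic energy at ωB97M-V/def2-TZVP//B3LYP-D3(BJ)/def2-SVP in the gas phase.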